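In `C[C:3]1(C)[CH:1]=[C:2](c2c(F)c(F)c(F)c(F)c2F)[CH:4]=[CH:9][S:5]1>>C[C:3](C)=[CH:1]/[C:2](c1c(F)c(F)c(F)c(F)c1F)=[CH:4]\[CH:9]=[S:5]`, two methyl groups sit on C3, the saturated ring carbon, and a pentafluorophenyl group sits on C2, while C1, C4 and C9 each bear one hydrogen. S5 bears no substituent; its two ring bonds run to C3 and C9. C2 stands between C1 and C4, so the aryl group lies at the middle of the carbon chain that links C3 to C9. The reactant is a six-membered ring of S5, C3, C1, C2, C4 and C9, with ring double bonds C1-C2 and C4-C9, and it carries no formal charge. The step drawn here, read from left to right, is a six-electron ring opening of a 2H-thiopyran, in which the bond from sulfur to the saturated ring carbon breaks, to an open-chain thiocarbonyl compound with a cis middle double bond. S5-C3 is the one bond that breaks, and the ring opens there to leave C3 and S5 as the two ends of the chain. C1-C2 drops to a single bond, and C4-C9 drops to a single bond. New double bonds stand at C3-C1, where C3 now bears the two methyl groups and C1 its hydrogen; at C2-C4, where C2 bears the aryl group and C4 its hydrogen; and at S5-C9, where S5 is a terminal atom bonded to C9 alone. On geometries from B3LYP-D3(BJ)/def2-SVP throughout: electronic energies in the gas phase, with barriers from the reactant at its lowest located minimum. Between M06-2X/def2-TZVP and ωB97M-V/def2-TZVP this step's barrier moves by +1.3 kcal/mol: from 30.5 kcal/mol to 31.8 kcal/mol. In its class the 290 steps computed alike have a median move of +1.2 kcal/mol; eight of ten of those steps lie between +0.8 kcal/mol and +1.4 kcal/mol: this step lies inside that span. Take the barrier at M06-2X/def2-TZVP of a next step computed alike and add the median of its class; the barrier at ωB97M-V/def2-TZVP should lie within 0.4 kcal/mol of that: eight of ten or more of the counted steps lay inside. Before anything is added, this step's two barriers stand 1.3 kcal/mol apart; counting the median in, the sum is 31.7 kcal/mol, the distance 0.1 kcal/mol: within the allowance. This step is itself among the 290 steps counted.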